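A five-membered pyrrole ring and a nitrophenyl ring are joined by a single bond, and the pyrrole also carries a benzoyl group with methoxy substituents and, on its nitrogen, an aminophenyl ring. The structure is `c1(-n2c[c:8]([c:10](-[c:2]3[c:4](ccc[cH:11]3)[N+:7]([O-])=[O:9])[cH:5]2)C(c2cc(c(c(c2)OC)OC)OC)=[O:1])cc(N)ccc1`. The moving part is the bond C10-C2. The motion is the passage of two linked aromatic rings through one plane. Of the four atoms beside the axis, C8 bears an acyl carbon, C5 bears a hydrogen, C4 bears a nitro group and C11 bears a hydrogen. Both geometries and energies were produced by a neural network potential, OrbMol v2. In the flat form C8 lines up with C11, and C5 with C4.

The forecaster, given only the drawing and the motion, judged this the gentler passage, for each bulky flank met a hydrogen flank and the nitro and aroyl groups never came head-on. At the start it pictured a strongly twisted minimum, perhaps loosely stacked, with a nitro oxygen leaning toward the electron-poor carbonyl carbon and the aroyl ring lying over the phenyl ring. On the way to the flat form it saw little gain from conjugation between the rings, and it placed the cost in simultaneous hydrogen contacts and in the lost nitro-carbonyl contact. It then counted the relief: the five-membered ring splayed its substituents outward, the nitro group could rotate out of its ring plane, the aroyl group could twist away from the pyrrole at some price in conjugation, and C10 and C2 could bend a little. Together these reasons pointed it to a moderate barrier, well below that of a locked atropisomer.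

The zero is the starting form, in gas-phase electronic energy. The passage costs a climb of 6.2 kcal/mol to the saddle point. A single initial conformer stands behind the barrier. For the barrier the guess stood at 10.0 kcal/mol, 3.8 kcal/mol too high. The second minimum sits 1.0 kcal/mol above the first, which leaves a return barrier of 5.2 kcal/mol. The potential imitates ωB97M-V with def2-TZVPD. The twist of one ring against the other goes from about 60° in the first minimum to 3° at the saddle point and to about 55° in the second minimum. The guess for the twist at the start, 58°, lay about 2° too narrow. At the transition state the torsion angle C8-C10-C2-C4 comes to 175°. Where C8 passes C11, the nearest approach is O1···H11 at 2.10 Å, and where C5 passes C4, H5···N7 closes to 2.28 Å at the saddle. A turn about C4-N7 comes with the motion. C10-C2 passes from 1.48 Å in the first minimum to 1.48 Å at the transition state and to 1.47 Å in the second minimum. At the transition state the angle C10-C2-C4 comes to 124°; it is 121° in the first minimum and 123° in the second minimum. Only this passage was computed, not the one that brings C8 past C4.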